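`C/[CH:1]=[C:9](/C)N.N[CH2:8][CH:2]=O`

Read as drawn, the reaction joins two small molecules. In one, C9 carries an amino group and a methyl group and is doubly bonded to C1, which carries a methyl group and one hydrogen. In the other, the formyl carbon C2 is singly bonded to the methylene carbon C8, and C8 carries an amino group. The step as drawn is `C/[CH:1]=[C:9](/C)N.N[CH2:8][CH:2]=O>>C[C@H:1]([C@:9](C)(N)[CH:2]=O)[CH2:8]N`.

Comparing the two sides, C8-C2 breaks, C2-C9 forms and C8-C1 forms, while C9-C1 drops to a single bond. On the product side C9 bears the methyl group, the amino group, the formyl group and C1. C1 there bears its methyl group, one hydrogen and C8 with its amino group. At the transition state the reacting atoms C1, C9, C2 and C8 form a ring of four atoms.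

What should such a change cost, and in what sequence should it run? The forecaster reasoned that an unstrained carbon-carbon single bond with no leaving group would have to be broken. It also reasoned that the nucleophilic end of the enamine, C1, would be sent to the methylene carbon C8 and would miss the carbonyl carbon. The forecaster concluded that neither a clean polar nor a clean pericyclic picture would lower the cost much, and it expected a step resembling a forbidden four-centre exchange.

The forecaster judged the formyl carbon C2 to be the most pliable partner. It expected the carbonyl to accept electron density from the alkene with the bond to C8 still largely intact. The C2-C9 contact should therefore advance first, with C8-C2 stretching and C8-C1 closing behind it. The forecaster thought that all three bond changes would be coupled through one saddle. The geometry there should be central. No hidden intermediate was expected, and the path should run in one continuous stage.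

The calculated path can now be followed from the reactant end. Two conventions apply from here on. Barriers are counted from the complex of the two partners; unless something else is named they are given in electronic energy, in the gas phase, at B3LYP-D3(BJ)/def2-SVP. Bond orders are Wiberg bond orders in the IAO basis and charges are IAO charges.

The three distances to watch are those of C8-C1, C2-C9 and C8-C2. 2% into the stretch of the path in which the bonds change, the electronic energy at B3LYP-D3(BJ)/def2-SVP in the gas phase stands at 18.2 kcal/mol above the complex of the two partners; C8-C1 is 2.57 Å long (bond order 0.01), C2-C9 is 2.23 Å long (0.13), C8-C2 is 1.56 Å long (0.94).

The saddle point is the next place to look. The transition state comes at 47% of the stretch of the path in which the bonds change. The height of that saddle is the question of cost. The calculation gives a barrier of 65.4 kcal/mol in electronic energy above the complex of the two partners at B3LYP-D3(BJ)/def2-SVP in the gas phase. Beside it stands a barrier of 66.9 kcal/mol in electronic energy above the complex of the two partners at ωB97M-V/def2-TZVP//B3LYP-D3(BJ)/def2-SVP in the gas phase. The blind forecast of 60.0 kcal/mol for the barrier in electronic energy above the complex of the two partners at B3LYP-D3(BJ)/def2-SVP in the gas phase came out 5.4 kcal/mol too low.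

Next comes the position of the saddle among the bond changes. The blind forecast that the transition state would be central holds: judged by how far the bond changes have come, the transition state is central.

How do the two forming bonds relate along the path? Along the path C8-C1 lags behind C2-C9. Each bond has a midpoint of its own in this stretch. C2-C9 is half changed at 34% of the stretch of the path in which the bonds change, and C8-C1 is half changed at 61% of that stretch.

The remaining comparison concerns the two bonds at the formyl carbon. The blind forecast that C2-C9 would change before C8-C2 along the path stays open: the calculation does not settle it. As to the form of the whole change, the forecast that the path would run in one stage holds: along the path the bonds change in one stage.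

Beyond the saddle the same three distances can be read once more. 74% into the stretch of the path in which the bonds change, the electronic energy at B3LYP-D3(BJ)/def2-SVP in the gas phase stands at 47.2 kcal/mol above the complex of the two partners; C8-C1 is 2.15 Å long (bond order 0.65), C2-C9 is 1.52 Å long (0.91), C8-C2 is 2.27 Å long (0.13). The point at 74% of that stretch is not the path's end: its energy stands 58.5 kcal/mol above the minimum at the product end of the path. The step comes out with a -11.3 kcal/mol reaction energy in electronic energy between the minima at the two ends of the path at B3LYP-D3(BJ)/def2-SVP in the gas phase.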